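The step for these notes, as drawn: `Cl[C:3]#[N+:7][N-:6]c1ccccc1.COC(=O)[C:9]#[N:5]>>COC(=O)[c:9]1[n:6](-c2ccccc2)[n:7][c:3](Cl)[n:5]1`. What sits on the reacting atoms comes from walking along the left-hand molecule. C3 carries a chlorine atom and, apart from that, only its triple bond to N7. N7 carries no substituent at all; it is the middle atom of the chain and bears the formal plus charge. N6 bears the formal minus charge and a phenyl group. In the partner, C9 carries a methyl ester group, so the carbonyl carbon of the ester stands right next to a reacting atom, with the methoxy group one atom further out. N5 is the bare end of the cyano group, joined to C9 by a triple bond and carrying nothing else. Summary for later: chlorine at one end of the chain, phenyl at the other, ester on the nitrile carbon, and no hydrogen on any reacting atom.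

The step drawn here, read from left to right, is a 1,3-dipolar cycloaddition of a nitrile imine to a nitrile.

The two molecules are the nitrile imine `Cl[C:3]#[N+:7][N-:6]c1ccccc1` and the nitrile `COC(=O)[C:9]#[N:5]`. The three-atom unit is the chain C3, N7, N6, and the two-atom unit is C9 and N5. Two bonds form. C3-N5 forms between the chlorine-bearing carbon and the nitrile nitrogen. N6-C9 forms between the phenyl-bearing nitrogen and the ester-bearing carbon. The product is `COC(=O)[c:9]1[n:5][c:3](Cl)[n:7][n:6]1-c1ccccc1`, and its new ring has five members: C9, N6, N7, C3 and N5. Every atom keeps the neighbours it had on the left, and each of these two new bonds adds one more. C3-N7 and N5-C9 are triple bonds on the left, and on the right each is a bond of that ring. N7-N6 stays in place as a ring bond. The formal charges of the left-hand molecule are gone from the product as drawn. The chlorine atom stays on C3, the phenyl group on N6 and the ester group on C9. At the saddle point the reacting atoms form a ring of five atoms, running C3, N7, N6, C9, N5 and back to C3.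

A bond's progress is the share made of its change in Wiberg bond order from end to end of the path; the energies, electronic, in the gas phase, at B3LYP-D3(BJ)/def2-SVP, count from the complex of the two partners. 6.9 kcal/mol is the barrier, -78.0 kcal/mol the reaction energy. The saddle point has C3-N5 at 2.13 Å (bond order 0.26) and N6-C9 at 2.34 Å (bond order 0.17). On the mean the two forming bonds have come 16% of their way at the saddle point; the 47 steps of its class computed alike show a median of 17%, eight of ten between 15% and 18%: this step lies at the lower edge of that span, within a point of its end. Up to a reaction energy of -78.0 kcal/mol, their median, these steps make up the more downhill half, with saddle points at a median of 17%; the other half at 17%: within a point of each other: in this class the two halves do not part; this step is of the more downhill half. Its class beside two others computed alike, in the order of their median reaction energies; each gives that median and the median of how far the bonds have come at the saddle points: this step's class, 47 steps: -78.0 kcal/mol, 17%; a 1,3-dipolar cycloaddition of a nitrile sulfide to a carbonyl group, 56 steps: -23.5 kcal/mol, 32%; a [2+2] cycloreversion of a 4-alkylidene beta-lactone to two ketenes, 53 steps: +24.5 kcal/mol, 57%. A next step of this step's class has 2 points to allow for around the class's median: eight of ten or more of its steps keep within that. At the more reliable ωB97M-V/def2-TZVP the median reaction energy for the 1,3-dipolar cycloaddition of a nitrile sulfide to a carbonyl group would be about -36 kcal/mol in place of -23.5 kcal/mol.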